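Student: How would somebody who sees only the two drawn structures size up this shift of a carbon group from nitrogen to carbon, and how close does that come to the calculation?

Tutor: The forecaster thought at once of a shift of a carbon substituent from one atom to its neighbour. Let me put the structures down, and then we can walk through that reasoning. The reactant is `[H]/N=[C:7](\C)[N+:4]([O-:6])=[C:5]=C` and the product is `[H]/N=[C:7](\C)[C:5](=C)[N:4]=[O:6]`. In the reactant, C7 carries a methyl group and an imino nitrogen, and it is bonded to N4. N4 has a formal positive charge, bears O6 with a formal negative charge, and is drawn with a double bond to C5. C5 in turn is doubly bonded to a terminal methylene carbon. In the product, C7 sits on C5, and N4 and O6 are drawn as a nitroso group without formal charges. So C5-C7 forms and C7-N4 breaks, and the reacting atoms C5, C7 and N4 make a ring of three atoms at the transition state.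

Now the forecast. The forecaster pictured C7 as bridging its old and its new partner, partly bonded to both at once. It reasoned that a trigonal carbon with an imino nitrogen next to it should migrate readily, with the lone pair of that nitrogen expected to feed the bridging position. The forecaster judged the cumulene carbon to be a willing receiver of the migrating group. It also expected a strong driving force, since a charge-separated starting material would become a neutral product. Against this the forecaster reasoned that a bridged arrangement with a partly lost bond to nitrogen should cost something. Weighing these, it expected a barrier that would be moderate. For the geometry, the forecaster argued that a step with such a driving force should not have a late transition state. The new carbon-carbon bond was expected to be still long, and the bond to nitrogen was expected to be only somewhat stretched beyond its ordinary single-bond length. With the migrating carbon thought to stand about midway between origin and destination, the guess for the position of the transition state was central.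

Let us go through the calculation, geometry before energy. Start with the bond that has to let go. The optimised reactant has a C7-N4 distance of 1.50 Å at the reactant end of the path, and the saddle point shows a C7-N4 distance of 1.75 Å at the transition state. The forecast of 1.70 Å for C7-N4 was 0.05 Å too short, which counts as a hit. Turn next to the bond being made. At the saddle point the calculation finds a C5-C7 distance of 1.88 Å, and once the shift is complete there is a C5-C7 distance of 1.50 Å at the product end of the path. On that contact, the blind forecast of 2.05 Å for C5-C7 at the transition state was 0.17 Å too long.

Lengths say where the atoms are; bond orders say how much bonding there is between them. A word on the convention: the bond orders are of Wiberg's kind, in the IAO basis and the charges are IAO charges, at B3LYP-D3(BJ)/def2-SVP. The bridging carbon is held by C5-C7 with a bond order of 0.42 at the transition state and C7-N4 with a bond order of 0.48. Set against the whole change that each bond goes through, C5-C7 stands at 42% of its change in bond order, and C7-N4 stands at 46% of its change in bond order. For the pair as a whole, the two forming and breaking bonds have made 44% of their change in bond order on average. As for the course of the path, the path has a single stage, and along the path C7-N4 and C5-C7 change together. That brings us to where the saddle point lies between the two minima: the blind forecast that the transition state would be central holds: this is a central transition state.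

The two neighbouring bonds of the nitrogen take part as well: the computed structure has N4-O6 with a bond order of 1.49 at the transition state and C5-N4 with a bond order of 1.37.

What remains is the energy, and for that you need the convention: the level is ωB97M-V/def2-TZVP//B3LYP-D3(BJ)/def2-SVP in the gas phase and the energies are given in electronic energy, unless something else is named; a barrier is counted from the minimum at the reactant end of the path. Between start and finish lies a -22.0 kcal/mol reaction energy in electronic energy between the minima at the two ends of the path at ωB97M-V/def2-TZVP//B3LYP-D3(BJ)/def2-SVP in the gas phase. The climb to the three-atom ring was evaluated with three functionals: on the geometries optimised at B3LYP-D3(BJ)/def2-SVP, the saddle point's and those of the minima on both sides, the barrier in electronic energy above the minimum at the reactant end of the path in the gas phase comes to 40.0 kcal/mol at B3LYP-D3(BJ)/def2-SVP, 41.9 kcal/mol at M06-2X/def2-TZVP and 41.2 kcal/mol at ωB97M-V/def2-TZVP. Held against that last value, the blind forecast of 27.0 kcal/mol for the barrier in electronic energy above the minimum at the reactant end of the path at ωB97M-V/def2-TZVP//B3LYP-D3(BJ)/def2-SVP in the gas phase was 14.2 kcal/mol too low.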